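Look at the two molecules as drawn before you think of any energy. The diene is `N#C[C:7]1=[CH:2]C[CH:5]=[CH:8]1`, a five-membered ring with a methylene group between C2 and C5. One cyano group sits on C7, the neighbour of C2. The other partner is `N#C[C:6]#[C:3]C#N`, where C6 and C3 each carry a cyano group. What has to happen? The new bonds are C2-C6 and C5-C3. C2-C7 and C8-C5 each drop to a single bond, C7-C8 rises to a double bond, and the triple bond between the alkyne carbons becomes a double bond. The result is the bicycle `N#CC1=C[C@@H]2C[C@H]1C(C#N)=C2C#N`, and the reacting atoms form a ring of six at the transition state.

How high would you place the climb, with nothing but these drawings? The forecaster reasoned that an alkyne with two cyano groups should be very reactive toward dienes. It reasoned that the ring keeps the diene ends close, so reaching the saddle point should cost little. The cyano group on the diene was expected to take electron density from it and so to push the barrier up. For the reaction energy, the forecaster argued that two sigma bonds would be bought with two pi bonds, and that an alkyne should release more than an alkene would. It thought that the bridge of the bicycle and the lost diene conjugation would take some of that back.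

Now you need a convention: barriers are counted from the separated molecules; unless something else is named they are given in electronic energy, in the gas phase, at ωB97M-V/def2-TZVP//B3LYP-D3(BJ)/def2-SVP. With that fixed, the saddle point stands at a barrier in electronic energy above the separated molecules at ωB97M-V/def2-TZVP//B3LYP-D3(BJ)/def2-SVP in the gas phase that comes to 14.1 kcal/mol. On the height of this climb, the blind forecast of 13.0 kcal/mol for the barrier in electronic energy above the separated molecules at ωB97M-V/def2-TZVP//B3LYP-D3(BJ)/def2-SVP in the gas phase was 1.1 kcal/mol too low, which counts as a hit. The whole step has a reaction energy in electronic energy between the separate, relaxed molecules of the two sides at ωB97M-V/def2-TZVP//B3LYP-D3(BJ)/def2-SVP in the gas phase that comes to -42.2 kcal/mol. The blind forecast of -42.0 kcal/mol for the reaction energy in electronic energy between the separate, relaxed molecules of the two sides at ωB97M-V/def2-TZVP//B3LYP-D3(BJ)/def2-SVP in the gas phase was 0.2 kcal/mol too high, which counts as a hit.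

From where else can you count? The two partners form a complex on their way to the saddle point, and from that zero the calculation finds a barrier in electronic energy above the complex of the two partners at ωB97M-V/def2-TZVP//B3LYP-D3(BJ)/def2-SVP in the gas phase that comes to 17.9 kcal/mol.

What do other levels say on the same geometries? Side by side, the barrier in electronic energy above the separated molecules in the gas phase, always with the saddle point and the minima on both sides as optimised at B3LYP-D3(BJ)/def2-SVP, comes to 10.0 kcal/mol at B3LYP-D3(BJ)/def2-SVP, 12.1 kcal/mol at B3LYP-D3(BJ)/def2-TZVP, 12.9 kcal/mol at M06-2X/6-311+G(d,p) and 14.1 kcal/mol at ωB97M-V/def2-TZVP.

And a surrounding medium? For acetonitrile, going from the gas phase to the SMD (solvation model based on density) continuum model of acetonitrile at B3LYP-D3(BJ)/def2-SVP, in electronic energy, lowers the barrier, counted from the separated molecules, by 2.7 kcal/mol. For toluene, going from the gas phase to the SMD (solvation model based on density) continuum model of toluene at B3LYP-D3(BJ)/def2-SVP, in electronic energy, moves the barrier, counted from the separated molecules, by 0.1 kcal/mol, which counts as about the same.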